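Notes on the silyl walk. What the forecaster could see: the structures, which bonds change, the level and the medium. What it could not see: any number from the calculation.

The step as drawn: `C[Si](C)(C)O[C:5]1=[CH:4][C@@H:2]([SiH3:9])[CH:1]=[CH:7]1>>C[Si](C)(C)O[C:5]1=[CH:7][C@H:1]([SiH3:9])[CH:2]=[CH:4]1`

The step drawn here, read from left to right, is a [1,5]-sigmatropic shift of a silyl group around a cyclopentadiene ring.

Reading the drawing first. The ring has five carbons: C5, C4, C2, C1 and C7. C2 is the saturated ring carbon and carries the silyl group, with Si9 as its silicon. C5 carries the trimethylsiloxy group on both sides of the arrow. Si9-C1 forms and Si9-C2 breaks. C2-C4 rises to a double bond, and C7-C5 rises to a double bond. C1-C7 drops to a single bond, and C5-C4 drops to a single bond.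

Now the forecast. The forecaster reasoned that silyl groups should migrate well in this ring because silicon could tolerate partial pentacoordination. It reasoned that the long polarizable bonds to carbon should stretch easily. The ring should hold the departing and arriving carbons close, so the silicon would need to travel only a short arc. The forecaster guessed a figure for the barrier from these points. Both silicon-carbon distances should be stretched at the transition state, and the forecaster guessed a value for each. The forecaster expected the two distances to be nearly equal because the two carbons were adjacent and equivalent. It expected the forming bond to be marginally the longer one. The forecaster reasoned that the two ends should differ only in the placement of the remote siloxy group (a mistake, as they are mirror images with that group in the same position on the diene), so the transition state should be central.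

Over to the calculation. The path runs in one stage, and the saddle point has a single imaginary frequency of 386i cm-1.

Distances come next. The two ends of the path have Si9-C2 measuring 1.91 Å at the reactant end of the path and Si9-C1 measuring 1.91 Å at the product end of the path. The optimised saddle point has Si9-C1 measuring 2.16 Å at the transition state. The forecast of 2.30 Å for Si9-C1 is 0.14 Å longer than the calculated value and counts as a hit. The bond being broken comes out with Si9-C2 measuring 2.16 Å. The forecast of 2.25 Å for Si9-C2 is 0.09 Å longer than the calculated value and counts as a hit. Si9-C1 at the transition state, 2.16 Å, and Si9-C2, 2.16 Å, are about the same.

How high is the climb? Unless something else is named, an energy here is a free energy (low modes after Grimme, 1 M) at ωB97M-V/def2-TZVP on geometries from B3LYP-D3(BJ)/def2-SVP in the gas phase, and a barrier is counted from the reactant at its lowest located minimum. The calculation lands on a 14.8 kcal/mol barrier in free energy (low modes after Grimme, 1 M) above the reactant at its lowest located minimum at ωB97M-V/def2-TZVP//B3LYP-D3(BJ)/def2-SVP in the gas phase. The blind forecast of 14.5 kcal/mol for the barrier in free energy (low modes after Grimme, 1 M) above the reactant at its lowest located minimum at ωB97M-V/def2-TZVP//B3LYP-D3(BJ)/def2-SVP in the gas phase lies 0.3 kcal/mol under the calculated value and counts as a hit. For the two sides of the step, the computed figure is a reaction energy of -0.1 kcal/mol in free energy (low modes after Grimme, 1 M) between the separate, relaxed molecules of the two sides at ωB97M-V/def2-TZVP//B3LYP-D3(BJ)/def2-SVP in the gas phase.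

How far have the bonds moved at the saddle point? The charges are IAO charges and the bond orders are of Wiberg's kind, in the IAO basis, at B3LYP-D3(BJ)/def2-SVP. The two bonds to silicon show an Si9-C1 bond order of 0.43 at the transition state and an Si9-C2 bond order of 0.44. In the ring, the structure has a C2-C4 bond order of 1.34 and a C7-C5 bond order of 1.37. Alongside them stand a C1-C7 bond order of 1.33 and a C5-C4 bond order of 1.37.

Charges, for the record. The reactant end of the path has 0.64 e on Si9 at the reactant end of the path, -0.35 e on C2 and -0.15 e on C1. The transition state carries 0.66 e on Si9 at the transition state, -0.24 e on C2 and -0.23 e on C1.

Progress along the path, bond by bond: Si9-C1 has covered 50% of the way to its product bond order, and Si9-C2 has covered 49% of the way to its product bond order. The two forming and breaking bonds have made 50% of their change in bond order on average. As for the look of the transition state, the blind forecast that the transition state would be central holds: the transition state is central.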